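When I get a pair like this, I start with what hangs on each reacting atom. The azide is `C[N:2]=[N+:4]=[N-:5]`: a methyl group sits on N2, N4 in the middle carries the formal plus charge, and N5 at the open end carries the formal minus charge and has no group on it. The alkyne is `Clc1ccc(C[C:3]#[CH:9])cc1`: C9 is the terminal carbon and carries its one hydrogen, while C3 carries a methylene group, and that methylene leads on to a benzene ring with a chlorine para to it. Each partner has one end with a carbon group on it and one end without.

The whole step as drawn is `C[N:2]=[N+:4]=[N-:5].Clc1ccc(C[C:3]#[CH:9])cc1>>C[n:2]1[n:4][n:5][c:3](Cc2ccc(Cl)cc2)[cH:9]1`. The step drawn here, read from left to right, is a 1,3-dipolar cycloaddition of an azide to an alkyne.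

Two bonds form, N2-C9 and N5-C3. The nitrogen with the methyl group goes to the terminal carbon, and the bare nitrogen goes to the carbon with the methylene group. The product, `Cn1cc(Cc2ccc(Cl)cc2)nn1`, is drawn with a five-membered ring of three nitrogens and two carbons, and both groups stay where they started, the methyl on its nitrogen and the chlorobenzyl group on its carbon. From here I follow the path from the two partners toward that ring.

The setting, unless another is named: electronic energy, B3LYP-D3(BJ)/def2-SVP, the gas phase, with a barrier measured from the complex of the two partners. The bond orders are of Wiberg's kind, in the IAO basis and the charges are IAO charges.

Where on the path does the transition state lie? The transition state lies at 30% of the stretch of the path in which the bonds change. At that spot, the atoms to watch are N2 with C9 and N5 with C3. Once 30% of the stretch of the path in which the bonds change lies behind, the electronic energy at B3LYP-D3(BJ)/def2-SVP in the gas phase has come to 18.9 kcal/mol above the complex of the two partners; N2-C9 measures 2.17 Å (bond order 0.28), N5-C3 measures 2.20 Å (0.28). The climb comes out as an 18.9 kcal/mol barrier in electronic energy above the complex of the two partners at B3LYP-D3(BJ)/def2-SVP in the gas phase. Beside it stands a 23.1 kcal/mol barrier in electronic energy above the complex of the two partners at ωB97M-V/def2-TZVP//B3LYP-D3(BJ)/def2-SVP in the gas phase.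

How far have the two new bonds come at the transition state? At the transition state the two forming bonds stand, on average, at 22% of their change in bond order; under 40% counts as early and over 60% as late, so it is early; the per cent of the stretch measures something else, the place on the way. Which of the two has come further there? At the transition state, N2-C9 and N5-C3 are about equally far along.

Do N2-C9 and N5-C3 change one after the other, or in the same stretch? Along the path N2-C9 and N5-C3 change together. In numbers, N2-C9 has made half of its change by 55% of the stretch of the path in which the bonds change, and N5-C3 has made half of its change by 56% of that stretch.

Then look again at N2-C9 and N5-C3. Once 77% of the stretch of the path in which the bonds change lies behind, the electronic energy at B3LYP-D3(BJ)/def2-SVP in the gas phase has come to 20.5 kcal/mol below the complex of the two partners; N2-C9 measures 1.68 Å (bond order 0.93), N5-C3 measures 1.65 Å (0.97). The path goes on beyond the point at 77% of that stretch: the energy there is still 51.1 kcal/mol above the minimum at the product end of the path. The step has a reaction energy that comes to -71.6 kcal/mol in electronic energy between the minima at the two ends of the path at B3LYP-D3(BJ)/def2-SVP in the gas phase.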